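The bonds to make and break can be read straight from the drawn reaction, `CO[C@H:8](C)[CH2:9][S@:5](C)=[O:6]>>CO[C:8](C)=[CH2:9].C[S:5][OH:6]`: H8-O6 forms, H8-C8 breaks, C9-S5 breaks, S5-O6 drops to a single bond, and C8-C9 rises to a double bond. A synthetic chemist will recognise the outline: a sulfoxide splits into an alkene and a sulfur fragment.

Start with the left-hand side, `CO[C@H:8](C)[CH2:9][S@:5](C)=[O:6]`. S5 carries a methyl group, the oxygen O6 and the methylene carbon C9. Next along the chain, C8 carries a methoxy group, a methyl group, the hydrogen H8 and C9. Four different groups stand on C8, so it is a stereocentre, and S5 is drawn with a stereo mark of its own. Nothing else is drawn on the left of the arrow: no base, no acid, no second molecule. The hydrogen that ends up on O6 therefore comes from inside the same molecule, and walking along the skeleton from H8 you pass C8, C9 and S5 to reach O6.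

Now the right-hand side. One product, `[CH2:9]=[C:8](C)OC`, is an enol ether: C8 keeps its methoxy and methyl groups, and C9 is now a methylene end of the double bond. The other product, `C[S:5][OH:6]`, is a sulfenic acid: S5 keeps its methyl group and O6, and O6 now carries the former H8. The methoxy group and both methyl groups come through untouched. Both products are drawn with no stereo mark, so the two stereocentres of the reactant are gone once the step is over. All of this happens across a single saddle point between the one reactant and the two products.

No structure was relaxed in a solvent: each number there rests on single points at the gas-phase geometries and is set against the gas phase; energies are electronic, at B3LYP-D3(BJ)/def2-SVP, the barrier counted from the minimum at the reactant end of the path; 0.5 kcal/mol or less counts as about the same. The calculation gives this step a barrier of 27.4 kcal/mol in the gas phase. With the conductor-like model, acetonitrile raises the barrier by 2.2 kcal/mol; toluene raises it by 1.2 kcal/mol. With SMD, acetonitrile raises the barrier by 1.7 kcal/mol; toluene raises it by 0.7 kcal/mol. The conductor-like model and SMD lie within 0.5 kcal/mol of each other in the barrier, for each solvent. Charges are IAO charges. The named atoms are the hydrogen H8, the methoxy-bearing carbon C8, the methylene carbon C9, the sulfur S5 and the oxygen O6; at them H8-C8 and C9-S5 break, H8-O6 forms, S5-O6 drops to a single bond and C8-C9 rises to a double bond. At the transition state the named atoms bear 0.66 e less charge, signs aside, than at the reactant end of the path. Of every 100 steps computed alike whose named atoms bear over 0.10 e less charge, signs aside, at the transition state, acetonitrile in the conductor-like model lowers the barrier in 31, leaves it about the same in 36 and raises it in 33: this step is one of the 33 with the higher barrier; in SMD acetonitrile raises this step's barrier. With the geometries unchanged, a better level, ωB97M-V/def2-TZVP, gives this step a gas-phase barrier of 39.7 kcal/mol.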